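Question: for the step `FC(F)(F)/[CH:5]=[CH:7]/[CH:1]=[CH2:3].N#Cc1cccc([CH:6]=[O:8])c1>>N#Cc1cccc([C@H:6]2[C@H:5](C(F)(F)F)[CH:7]=[CH:1][CH2:3][O:8]2)c1`, what does the barrier come to at each of several levels of theory when the stationary points are optimised at one level and the others are single points on them?

In the first reactant a chain of four carbons runs C5, C7, C1, C3, with double bonds at C5-C7 and C1-C3. C5 carries the trifluoromethyl group, C3 is a methylene end, and C7 and C1 bear hydrogen alone. In the second reactant C6 is the aldehyde carbon, double-bonded to O8 and attached to a benzene ring with a cyano group in the meta position. The drawn product joins the two ends of the chain to the aldehyde: C5-C6 forms and C3-O8 forms, closing a six-membered ring of O8, C6, C5, C7, C1 and C3. In that ring C7-C1 rises to a double bond, while C5-C7, C1-C3 and C6-O8 each drop to a single bond. The trifluoromethyl group stays on C5 and the benzene ring stays on C6, and these two carbons are neighbours in the new ring. As drawn, from left to right, this step is a hetero-Diels-Alder reaction of a diene with a heterodienophile.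

The saddle point and the minima on both sides were optimised at B3LYP-D3(BJ)/def2-SVP in gas phase. In the calculation the transition state is exo, and at this saddle point the reacting atoms form a ring of six atoms. Every other level here is a single point on those structures. Two things stay open. What does going to each other level do to the barrier? And how high is the barrier at each level, with what reaction energy beside it? Unless something else is named, barriers are counted from the separated molecules and given in electronic energy, in the gas phase, at B3LYP-D3(BJ)/def2-SVP.

The single points are taken one name after another. For the first, going from B3LYP-D3(BJ)/def2-SVP to B3LYP/6-31G(d)//B3LYP-D3(BJ)/def2-SVP, in electronic energy in the gas phase, raises the barrier, counted from the separated molecules, by 9.3 kcal/mol. For the second, going from B3LYP-D3(BJ)/def2-SVP to PBE0-D3(BJ)/def2-TZVP//B3LYP-D3(BJ)/def2-SVP, in electronic energy in the gas phase, raises the barrier, counted from the separated molecules, by 2.4 kcal/mol. For the third, going from B3LYP-D3(BJ)/def2-SVP to ωB97X-D/6-311+G(d,p)//B3LYP-D3(BJ)/def2-SVP, in electronic energy in the gas phase, raises the barrier, counted from the separated molecules, by 6.9 kcal/mol.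

Now the barriers themselves, in the same order of levels and headed by the geometry's own. Keeping the structures of the saddle point and of the minima on both sides as B3LYP-D3(BJ)/def2-SVP gave them, the barrier in electronic energy above the separated molecules in the gas phase is 20.0 kcal/mol at B3LYP-D3(BJ)/def2-SVP, 29.3 kcal/mol at B3LYP/6-31G(d), 22.4 kcal/mol at PBE0-D3(BJ)/def2-TZVP and 26.9 kcal/mol at ωB97X-D/6-311+G(d,p).

The remaining question concerns the two ends of the step, the separate reactants and the separate product. On the optimised minima the calculation has a reaction energy of -23.6 kcal/mol in electronic energy between the separate, relaxed molecules of the two sides at B3LYP-D3(BJ)/def2-SVP in the gas phase. The first single point gives a reaction energy of -14.6 kcal/mol in electronic energy between the separate, relaxed molecules of the two sides at B3LYP/6-31G(d)//B3LYP-D3(BJ)/def2-SVP in the gas phase. The second has a reaction energy of -25.7 kcal/mol in electronic energy between the separate, relaxed molecules of the two sides at PBE0-D3(BJ)/def2-TZVP//B3LYP-D3(BJ)/def2-SVP in the gas phase. The third brings a reaction energy of -23.5 kcal/mol in electronic energy between the separate, relaxed molecules of the two sides at ωB97X-D/6-311+G(d,p)//B3LYP-D3(BJ)/def2-SVP in the gas phase.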